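Bonds to make and break in `C/[N:5]=[CH:6]/[N-:4][N+:1]#[C:2]c1cccnc1>>C[n:5]1[cH:6][n:4][n:1][c:2]1-c1cccnc1`: C2-N5 has to be made, and none has to be broken outright.

As drawn, from left to right, this step is a ring closure of an N-imidoyl nitrile imine to a 4H-1,2,4-triazole.

The reactant is an open chain, neutral overall, with formal charges on two neighbouring nitrogens: plus on N1, minus on N4. Read along the chain: a methyl group on N5, a double bond from N5 to C6, a single bond from C6 to N4, then a single bond from N4 to N1, and a triple bond from N1 to C2. C2 is the end of the chain and carries a pyridine ring, bound through the ring carbon one atom removed from the pyridine nitrogen. C6 carries one hydrogen. The product is an uncharged five-membered ring of three nitrogens and two carbons, with the methyl group on a ring nitrogen and the pyridine ring on the ring carbon next to it. The new C2-N5 bond closes that ring. In a drawing with localised double bonds, C6-N5 drops to a single bond, N4-C6 rises to a double bond, and C2-N1 is a double bond where the reactant has a triple bond. N5 has three single bonds in the product: to the methyl carbon, to C6 and to C2.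

Reaction energies are differences between the reactant and the product, each at its lowest located minimum; the comparison is of electronic energies in the gas phase; the two levels differ in how the energy is computed, not in the structures: the geometries are those of B3LYP-D3(BJ)/def2-SVP. The reaction energy of this step is -52.8 kcal/mol at B3LYP-D3(BJ)/def2-SVP, -51.1 kcal/mol at B3LYP-D3(BJ)/def2-TZVP; the shift is +1.7 kcal/mol. In this class, with 33 steps counted, the median shift is +1.2 kcal/mol, with eight of ten between +1.0 kcal/mol and +2.2 kcal/mol; this step is among those counted and lies inside that span. With a further step of this class in hand, add 1.2 kcal/mol to the value at B3LYP-D3(BJ)/def2-SVP, and the result estimates that step's reaction energy at B3LYP-D3(BJ)/def2-TZVP, usually to within 1.0 kcal/mol, as far as that span reaches from the median; the margin tells how well the one level can stand in for the other in this class, not how accurate either is. This step by the rule: -52.8 kcal/mol plus 1.2 kcal/mol comes to -51.6 kcal/mol, where B3LYP-D3(BJ)/def2-TZVP gives -51.1 kcal/mol, a gap of 0.5 kcal/mol, inside the margin.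

How often such an estimate holds was counted on some computed cases of the class; for further cases it may hold less often.

On the same geometries the more reliable ωB97M-V/def2-TZVP gives this step a reaction energy of -61.6 kcal/mol.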